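The bond to break in `C[C:4]1=[CH:2][C:9](=O)[C@@H:8]1C1OCCO1>>C/[C:4]([CH:2]=[C:9]=O)=[CH:8]\C1OCCO1` is C9-C8, and no bond forms between atoms that were apart. As drawn, from left to right, this step is an electrocyclic ring opening of a cyclobutenone to a vinylketene.

What else changes in the drawing? As drawn, C2-C4 drops to a single bond, while C9-C2 and C4-C8 each rise to a double bond. The carbon-oxygen double bond is drawn alike on both sides.

Which groups sit on the reacting atoms? C4 bears a methyl group, C2 a hydrogen, C9 the carbonyl oxygen, and C8 a hydrogen and a dioxolane ring. The reactant holds a four-membered carbocycle.

How far has the breaking bond stretched at the saddle point? The optimised structures have C9-C8 measuring 1.57 Å at the reactant end of the path and C9-C8 measuring 2.13 Å at the transition state.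

How much of its change in bonding does that stretch carry, and how do the other three bonds stand? Throughout, the charges are IAO charges and the bond orders are of Wiberg's kind, in the IAO basis, at B3LYP-D3(BJ)/def2-SVP. C9-C8 has made 58% of its change in bond order at the transition state. The bond orders of the four bonds begin with C9-C8 with a bond order of 0.41. The other three carry C9-C2 with a bond order of 1.37, C4-C8 with a bond order of 1.32 and C2-C4 with a bond order of 1.36.

Does charge move on to either end of the breaking bond? The carbonyl end has a charge of 0.38 e on C9 at the reactant end of the path and a charge of 0.39 e on C9 at the transition state. The other end has a charge of -0.19 e on C8 at the reactant end of the path and a charge of -0.28 e on C8 at the transition state.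

Where does the saddle point lie between reactant and product, and do the bonds move in one stage or in several? The saddle point is central, and along the path the bonds change in one stage.

How high is the barrier? Unless the sentence names something else, read every energy as electronic energy at ωB97M-V/def2-TZVP on geometries from B3LYP-D3(BJ)/def2-SVP in the gas phase and every barrier as measured from the minimum at the reactant end of the path. The calculation puts the climb at a barrier of 28.0 kcal/mol in electronic energy above the minimum at the reactant end of the path at ωB97M-V/def2-TZVP//B3LYP-D3(BJ)/def2-SVP in the gas phase.

Does a surrounding continuum alter that height? At B3LYP-D3(BJ)/def2-SVP, in electronic energy, the SMD (solvation model based on density) continuum model of toluene in place of the gas phase raises the barrier, counted from the reactant at its lowest located minimum, by 1.5 kcal/mol. With a polar continuum, at B3LYP-D3(BJ)/def2-SVP, in electronic energy, the SMD (solvation model based on density) continuum model of acetonitrile in place of the gas phase raises the barrier, counted from the reactant at its lowest located minimum, by 2.3 kcal/mol.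

Where does the step end? The opened chain closes the step with a reaction energy that comes to 5.4 kcal/mol in electronic energy between the minima at the two ends of the path at ωB97M-V/def2-TZVP//B3LYP-D3(BJ)/def2-SVP in the gas phase.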